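I begin with the drawing: `O=[N+]([O-])/[CH:4]=[CH:6]/[CH:1]=[CH2:7].C/[N:9]=[CH:2]/C1CCC1>>C[N:9]1[CH2:7][CH:1]=[CH:6][C@@H:4]([N+](=O)[O-])[C@H:2]1C1CCC1`. C4 carries the nitro group. C7 is a bare methylene end. C2 carries the cyclobutyl ring, and N9 carries a methyl group. C6 and C1 sit between the two diene ends.

As drawn, from left to right, this step is a hetero-Diels-Alder reaction of a diene with a heterodienophile.

I read the bond changes off the two sides. Two bonds must form, C4-C2 and C7-N9. C6-C1 rises to a double bond. C4-C6, C1-C7 and C2-N9 each drop to a single bond. The product ring has six atoms: N9, C7, C1, C6, C4 and C2.

How hard is this step? The forecaster reasoned that a neutral imine was a sluggish dienophile and that the diene rested s-trans. The barrier should be higher than for an activated all-carbon pair.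

And how much comes back at the end? The forecaster reasoned that two pi bonds were traded for two sigma bonds. It judged that eclipsing would enter the new ring and that the nitro-diene conjugation would be lost. The step should run clearly downhill, though less so than a typical all-carbon cycloaddition.

Now I need an energy. Unless something else is named, barriers are counted from the separated molecules and given in electronic energy, in the gas phase, at ωB97M-V/def2-TZVP//B3LYP-D3(BJ)/def2-SVP. The calculation has a saddle point of endo shape, with a ring of six reacting atoms. For it I take a barrier that comes to 20.1 kcal/mol in electronic energy above the separated molecules at ωB97M-V/def2-TZVP//B3LYP-D3(BJ)/def2-SVP in the gas phase.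

The blind forecast of 27.0 kcal/mol for the barrier in electronic energy above the separated molecules at ωB97M-V/def2-TZVP//B3LYP-D3(BJ)/def2-SVP in the gas phase came out 6.9 kcal/mol too high.

I commit to that number as my starting point and change the kind of energy. Zero-point energy is the vibrational energy that a molecule keeps even in its lowest state.

With it included, I write down a barrier that comes to 22.2 kcal/mol in electronic energy with zero-point energy above the separated molecules at ωB97M-V/def2-TZVP//B3LYP-D3(BJ)/def2-SVP in the gas phase. Enthalpy gives a barrier that comes to 21.4 kcal/mol in enthalpy above the separated molecules at ωB97M-V/def2-TZVP//B3LYP-D3(BJ)/def2-SVP in the gas phase. Harmonic free energy gives a barrier that comes to 36.2 kcal/mol in free energy (harmonic, 1 atm) above the separated molecules at ωB97M-V/def2-TZVP//B3LYP-D3(BJ)/def2-SVP in the gas phase. Treating the low modes after Grimme, I get a barrier that comes to 36.7 kcal/mol in free energy (low modes after Grimme, 1 atm) above the separated molecules at ωB97M-V/def2-TZVP//B3LYP-D3(BJ)/def2-SVP in the gas phase.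

I switch the standard state next. That gives a barrier that comes to 34.3 kcal/mol in free energy (harmonic, 1 M) above the separated molecules at ωB97M-V/def2-TZVP//B3LYP-D3(BJ)/def2-SVP in the gas phase. With the Grimme treatment I reach a barrier that comes to 34.8 kcal/mol in free energy (low modes after Grimme, 1 M) above the separated molecules at ωB97M-V/def2-TZVP//B3LYP-D3(BJ)/def2-SVP in the gas phase.

Now I hold the structures fixed and change the method. Level after level on the same structures (the saddle point and the minima on both sides, from B3LYP-D3(BJ)/def2-SVP), the barrier in electronic energy above the separated molecules in the gas phase reads 13.1 kcal/mol at B3LYP-D3(BJ)/def2-SVP, 15.8 kcal/mol at M06-2X/6-31G(d), 16.3 kcal/mol at ωB97X-D/def2-SVP and 20.1 kcal/mol at ωB97M-V/def2-TZVP. I set two of these against the geometry's own method. With B3LYP-D3(BJ)/def2-SVP as the reference, M06-2X/6-31G(d)//B3LYP-D3(BJ)/def2-SVP gives a barrier, counted from the separated molecules, that is 2.7 kcal/mol higher, in electronic energy in the gas phase. With B3LYP-D3(BJ)/def2-SVP as the reference, ωB97X-D/def2-SVP//B3LYP-D3(BJ)/def2-SVP gives a barrier, counted from the separated molecules, that is 3.2 kcal/mol higher, in electronic energy in the gas phase.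

Solvent comes last. I try one solvent with two models. The barrier, counted from the separated molecules, moves by 0.8 kcal/mol on the way from the gas phase into a conductor-like polarizable continuum model of acetonitrile, at B3LYP-D3(BJ)/def2-SVP, in electronic energy: the two values count as about the same. The barrier, counted from the separated molecules, moves by 1.0 kcal/mol on the way from the gas phase into the SMD (solvation model based on density) continuum model of acetonitrile, at B3LYP-D3(BJ)/def2-SVP, in electronic energy: the two values count as about the same. Then I try a second solvent with the same two models. The barrier, counted from the separated molecules, moves by 0.3 kcal/mol on the way from the gas phase into a conductor-like polarizable continuum model of toluene, at B3LYP-D3(BJ)/def2-SVP, in electronic energy: the two values count as about the same. The barrier, counted from the separated molecules, moves by 0.0 kcal/mol on the way from the gas phase into the SMD (solvation model based on density) continuum model of toluene, at B3LYP-D3(BJ)/def2-SVP, in electronic energy: the two values count as about the same.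

That leaves where the step leads. The step has a reaction energy of -34.4 kcal/mol in electronic energy between the separate, relaxed molecules of the two sides at ωB97M-V/def2-TZVP//B3LYP-D3(BJ)/def2-SVP in the gas phase.

The blind forecast of -27.0 kcal/mol for the reaction energy in electronic energy between the separate, relaxed molecules of the two sides at ωB97M-V/def2-TZVP//B3LYP-D3(BJ)/def2-SVP in the gas phase came out 7.4 kcal/mol too high.

The path has a reaction energy of -26.3 kcal/mol in electronic energy between the minima at the two ends of the path at ωB97M-V/def2-TZVP//B3LYP-D3(BJ)/def2-SVP in the gas phase. The path also has a reaction energy of -24.4 kcal/mol in electronic energy between the minima at the two ends of the path at B3LYP-D3(BJ)/def2-SVP in the gas phase.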